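A: Start from the drawing, `C#[C:3][C:4](=O)[N:5]=[C:2]=N`. C4 is a carbonyl carbon that carries the ethynyl group through C3 and is bonded to N5. N5 is doubly bonded to C2, and C2 is doubly bonded to a terminal nitrogen that bears one hydrogen.

B: And the product, `[H]/N=[C:2](\[C:3]#C)[N:5]=[C:4]=O`?

A: There the ethynyl group sits on C2. C2-C3 forms and C4-C3 breaks, so the alkynyl carbon passes from the carbonyl carbon to the carbon on the other side of N5. C4-N5 rises to a double bond, which leaves C4 doubly bonded to oxygen and to nitrogen alike. N5-C2 drops to a single bond, and C2 keeps its double bond to the terminal nitrogen.

B: Which atoms take part at the saddle point?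

A: C2, C3, C4 and N5; at the saddle point the reacting atoms form a ring of four atoms.

B: Where do the geometries come from?

A: The saddle point and the minima on both sides of it were optimised at B3LYP-D3(BJ)/def2-SVP. Every other level is a single point on those structures.

B: Then the open questions are these. How high is the barrier at the geometry's own level? What do the other levels give for it? How far does each stand from the first, and in which direction?

A: One convention before any energy: unless something else is named, an energy here is an electronic energy at B3LYP-D3(BJ)/def2-SVP in the gas phase, and a barrier is counted from the minimum at the reactant end of the path.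

B: The barriers, then, one level after another.

A: For this migration of the ethynyl group, on the geometries optimised at B3LYP-D3(BJ)/def2-SVP, the saddle point's and those of the minima on both sides, the barrier in electronic energy above the minimum at the reactant end of the path in the gas phase comes to 47.2 kcal/mol at B3LYP-D3(BJ)/def2-SVP, 47.6 kcal/mol at B3LYP/def2-SVP, 49.8 kcal/mol at M06-2X/def2-TZVP and 48.5 kcal/mol at ωB97M-V/def2-TZVP.

B: What about the energy of the step as a whole?

A: The geometry's own level yields a reaction energy in electronic energy between the minima at the two ends of the path at B3LYP-D3(BJ)/def2-SVP in the gas phase that comes to -11.2 kcal/mol. Next in the row comes a reaction energy in electronic energy between the minima at the two ends of the path at B3LYP/def2-SVP//B3LYP-D3(BJ)/def2-SVP in the gas phase that comes to -11.1 kcal/mol. The third level has a reaction energy in electronic energy between the minima at the two ends of the path at M06-2X/def2-TZVP//B3LYP-D3(BJ)/def2-SVP in the gas phase that comes to -10.9 kcal/mol. The fourth has a reaction energy in electronic energy between the minima at the two ends of the path at ωB97M-V/def2-TZVP//B3LYP-D3(BJ)/def2-SVP in the gas phase that comes to -11.0 kcal/mol.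

B: Now the shifts of the barrier, in the same order of levels.

A: To begin, set against B3LYP-D3(BJ)/def2-SVP, B3LYP/def2-SVP//B3LYP-D3(BJ)/def2-SVP moves the barrier, counted from the minimum at the reactant end of the path, by 0.4 kcal/mol, which counts as about the same, both in electronic energy in the gas phase.

B: And the two levels with the other basis set?

A: For the third level, set against B3LYP-D3(BJ)/def2-SVP, M06-2X/def2-TZVP//B3LYP-D3(BJ)/def2-SVP raises the barrier, counted from the minimum at the reactant end of the path, by 2.7 kcal/mol, both in electronic energy in the gas phase. For the fourth, set against B3LYP-D3(BJ)/def2-SVP, ωB97M-V/def2-TZVP//B3LYP-D3(BJ)/def2-SVP raises the barrier, counted from the minimum at the reactant end of the path, by 1.3 kcal/mol, both in electronic energy in the gas phase.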